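`C[C:2]1(C)[N:3]=[N:7][C:9](C)(C)[S:4]1`

Notes to self: C2 and C9 each carry two methyl groups, and each is bonded to S4 and to one ring nitrogen. The step as drawn: `C[C:2]1(C)[N:3]=[N:7][C:9](C)(C)[S:4]1>>C[C:2](C)=[S+:4][C-:9](C)C.[N:3]#[N:7]`. As drawn, from left to right, this step is a loss of dinitrogen from a 2,5-dihydro-1,3,4-thiadiazole to a reactive thiocarbonyl ylide, which goes on to a thiirane in the Barton-Kellogg olefination. The reactant `C[C:2]1(C)[N:3]=[N:7][C:9](C)(C)[S:4]1` is a five-membered ring of C2, N3, N7, C9 and S4, with S4 between the two quaternary carbons and a double bond between N3 and N7. Neither C2 nor C9 carries a hydrogen. Two bonds break: C2-N3 and N7-C9. N3 and N7 are now the triple-bonded `N#N`. The other product, `C[C:2](C)=[S+:4][C-:9](C)C`, is an open chain through S4: C2-S4 rises to a double bond, S4 bears the positive charge and C9 bears the negative charge. Gas phase, electronic energies, barriers from the reactant at its lowest located minimum; the geometries come from B3LYP-D3(BJ)/def2-SVP. This step's barrier is 31.9 kcal/mol at B3LYP/def2-SVP and 31.0 kcal/mol at B3LYP-D3(BJ)/def2-SVP: it moves by -0.9 kcal/mol. The moves of 36 steps computed alike in its class have the median -0.9 kcal/mol; the middle eight tenths reach from -2.2 kcal/mol to -0.3 kcal/mol: this step lies inside that span. The steps scatter around the class's median move, -0.9 kcal/mol, by more than its size, so mind the allowance first; what carries over to a next step computed alike is the barrier at B3LYP/def2-SVP plus the class's median, with an allowance of 1.3 kcal/mol, as an estimate of the barrier at B3LYP-D3(BJ)/def2-SVP: eight of ten or more of the steps counted came within the allowance. With nothing added this step's barriers at B3LYP/def2-SVP and at B3LYP-D3(BJ)/def2-SVP lie 0.9 kcal/mol apart; the median puts the sum at 31.0 kcal/mol, a distance of 0.0 kcal/mol: within the allowance. The 36 steps counted include this step.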